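`C[C@H]1[C@H](S(C)(=O)=O)[C@@H:2]2[CH:6]=[N:1][C@@:9]1(C)[N:4]=[N:8]2>>C[C@H]1[C@H](S(C)(=O)=O)[CH:2]=[CH:6][N:1]=[C:9]1C.[N:8]#[N:4]`

`C[C@H]1[C@H](C=O)[C@@H:2]2[CH:6]=[N:1][C@@:9]1(C)[N:4]=[N:8]2>>C[C@H]1[C@H](C=O)[CH:2]=[CH:6][N:1]=[C:9]1C.[N:8]#[N:4]`

The pair shown is made of two reactions of a single class: each time, from left to right as drawn, a retro-Diels-Alder loss of dinitrogen from the bridged adduct of an azine and an alkene or allene.

One group is the whole change between the two structures: the methylsulfonyl member carries a methylsulfonyl group on the ring carbon where the formyl member carries a formyl group. Everything else in the drawing is the same for both, so I read the bond changes once. On the left-hand side of each reaction stands one bridged molecule. Its bridgehead atoms, C2 and C9, are linked by three bridges: C6 and N1, N4 and N8, and two unlabelled ring carbons. On the right-hand side stand two molecules: a single ring of six atoms, one of them nitrogen, and a molecule of dinitrogen. C9-N4 breaks and N8-C2 breaks, which takes the whole nitrogen bridge out of the ring. N4-N8 rises to a triple bond. C2-C6 rises to a double bond. C6-N1 drops to a single bond, and C9-N1 rises to a double bond. The changed group stands on an unlabelled carbon bonded to C2, so it is next to an atom whose bonds change. On the left-hand side C2 is a bridgehead, and on the right-hand side C2 is one end of the new double bond to C6.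

The reaction energies compared are electronic ones, from the single level B3LYP-D3(BJ)/def2-SVP; a reaction energy is, for both members, the difference between the separate, relaxed molecules of the two sides, left-hand side subtracted from right-hand side; the structures of reactants and products were optimised once, in the gas phase, and both media use them; lower means further towards the negative; at 1.0 kcal/mol or less apart, two reaction energies are too close to call.

The methylsulfonyl member's reaction energy in the gas phase amounts to -35.0 kcal/mol, the formyl member's to -33.2 kcal/mol; the two differ by 1.8 kcal/mol, with the methylsulfonyl member the lower.

The methylsulfonyl member has a reaction energy of -33.6 kcal/mol in a conductor-like polarizable continuum model of toluene, the formyl member one of -31.7 kcal/mol, so that the methylsulfonyl member lies 1.9 kcal/mol lower.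

The difference, the formyl member's reaction energy less the methylsulfonyl member's, is itself a reaction energy: that of a formal exchange, the formyl member's reaction run forwards and the methylsulfonyl member's run backwards.

From the gas phase to the conductor-like model of toluene, +1.4 kcal/mol is the shift of the methylsulfonyl member's reaction energy and +1.5 kcal/mol that of the formyl member's; the difference was +1.8 kcal/mol and becomes +1.9 kcal/mol: a change of 0.1 kcal/mol.

The count for this class covers 416 pairs built from 385 reactions: the median sizes are 1.3 kcal/mol for the shift of a reaction energy and 0.2 kcal/mol for the change of a difference; in eight pairs out of ten the change stays at 0.4 kcal/mol or less; a lower member is named in the gas phase in 191 pairs; in the conductor-like model of toluene that member stays lower in 179, gives way in none, and the call is too close in 12; the pairs counted for the class include this pair.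

For a pair of the class that was not counted, carry the difference in the gas phase over unchanged; eight times out of ten the difference in the conductor-like model of toluene lies within 0.4 kcal/mol of that; the ranking is kept in 179 of 191 ranked pairs; a difference changes by 0.2 kcal/mol in the median, a reaction energy on its own shifts by 1.3 kcal/mol: at least twice as much; agreement between the two settings is counted; the accuracy of the continuum model is a separate matter.

For this pair the rule is off by 0.1 kcal/mol, a miss within the 0.4 kcal/mol that covers eight pairs in ten; in the gas phase as in the conductor-like model of toluene, the lower reaction energy belongs to the methylsulfonyl member.

How often such an estimate holds was counted on some computed cases of the class; for further cases it may hold less often.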